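Reaction for these notes: `CC(=O)/[CH:6]=[N+:8](/C)[O-:1].FC(F)(F)C[C:3]#[CH:4]>>CC(=O)[C@H:6]1[N:8](C)[O:1][CH:4]=[C:3]1CC(F)(F)F`.

Reading the left side first. C6 carries one hydrogen and an acetyl group, and it is double-bonded to N8. N8 also carries a methyl group and O1, with a formal plus charge on N8 and a formal minus charge on O1. On the other partner, C4 is the terminal alkyne carbon with its hydrogen, and C3 carries a methylene group that ends in a trifluoromethyl group. So the acetyl group sits on the reacting carbon C6, and the fluorinated chain sits on the reacting carbon C3.

The step drawn here, read from left to right, is a 1,3-dipolar cycloaddition of a nitrone to an alkyne.

As drawn, C6-C3 forms and O1-C4 forms, and that closes a five-membered ring of C6, N8, O1, C4 and C3. C6-N8 drops to a single bond. C3-C4 is drawn triple on the left and double on the right. In the drawn product, O1 is bonded to both N8 and C4, C4 keeps its hydrogen, and N8 keeps its methyl group. N8 and O1 carry no formal charges on the right.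

Conventions for these notes: what follows is electronic energy at B3LYP-D3(BJ)/def2-SVP in the gas phase, with each barrier counted from the complex of the two partners, wherever nothing else is named. Bond language: charges are IAO charges and bond orders are Wiberg bond orders in the IAO basis.

How far apart are C6 and C3, and O1 and C4, at the start of the stretch? 1% into the stretch of the path in which the bonds change, the electronic energy at B3LYP-D3(BJ)/def2-SVP in the gas phase stands at 6.6 kcal/mol above the complex of the two partners; C6-C3 is 2.69 Å long (bond order 0.05), O1-C4 is 2.43 Å long (0.07).

How high is the barrier? The computed climb comes out as a 16.5 kcal/mol barrier at B3LYP-D3(BJ)/def2-SVP in the gas phase, in electronic energy, above the complex of the two partners. Right beside it stands an 18.4 kcal/mol barrier at ωB97M-V/def2-TZVP//B3LYP-D3(BJ)/def2-SVP in the gas phase, in electronic energy, above the complex of the two partners.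

Do the two new bonds change together or one after the other? Along the path O1-C4 and C6-C3 change together.

Where does each of them reach the midpoint of its change? C6-C3 reaches half of its change at 55% of the stretch of the path in which the bonds change, and O1-C4 reaches half of its change at 55% of that stretch.

Which of the two has come further at the transition state? At the transition state, O1-C4 and C6-C3 are about equally far along.

How far have the bond changes come there overall? Judged by how far the bond changes have come at the transition state, 33% on average (under 40% early, over 60% late), the transition state is early; the per cent of the stretch says where it lies on the way, which is another measure.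

Where does the transition state lie along the stretch? 42% of the stretch of the path in which the bonds change lies before the transition state.

The atoms to watch at that place are again C6, C3, O1 and C4: 42% into the stretch of the path in which the bonds change, the electronic energy at B3LYP-D3(BJ)/def2-SVP in the gas phase stands at 16.5 kcal/mol above the complex of the two partners; C6-C3 is 2.22 Å long (bond order 0.31), O1-C4 is 2.02 Å long (0.37).

The path goes on beyond the point at 42% of that stretch: the energy there is still 55.6 kcal/mol above the minimum at the product end of the path.

The calculation gives a -39.1 kcal/mol reaction energy at B3LYP-D3(BJ)/def2-SVP in the gas phase, in electronic energy, between the minima at the two ends of the path.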